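`C[C:8]1=[CH:4][C@H:3]2[C:9](=O)[O:11][C@@H:1]1[C:5](C=O)=[C:7]2C`

Student: When people quote "the barrier" for this loss of carbon dioxide, which number do they mean?

Tutor: Start with the drawing. C3 and C1 are the two bridgehead carbons of the bicycle. C3 carries the carbonyl carbon C9 and C1 carries the oxygen O11; C9 and O11 are bonded to each other, so an ester group forms a two-atom bridge across the six-membered carbon ring. Next to C3 sit C4, which bears only a hydrogen, and C7, which bears a methyl group. Next to C1 sit C8, which bears the other methyl group, and C5, which bears the formyl group. Here is the step: `C[C:8]1=[CH:4][C@H:3]2[C:9](=O)[O:11][C@@H:1]1[C:5](C=O)=[C:7]2C>>C[c:8]1[cH:4][cH:3][c:7](C)[c:5](C=O)[cH:1]1.O=[C:9]=[O:11]`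

As drawn, from left to right, this step is a retro-Diels-Alder loss of carbon dioxide from the bicyclic adduct of a 2-pyrone and an alkyne.

Two bonds break, C3-C9 and C1-O11, and the carbon ring comes out as the benzene ring of the product, with both methyl groups and the formyl group in place. How high is the saddle point between these two ends? Does its height remain one number as we pass from one kind of energy to the next? And where does the step end up?

We need a convention for this: the level is ωB97M-V/def2-TZVP//B3LYP-D3(BJ)/def2-SVP in the gas phase and the energies are given in electronic energy, unless something else is named; a barrier is counted from the reactant at its lowest located minimum. Counted that way, the calculation finds a 21.5 kcal/mol barrier in electronic energy above the reactant at its lowest located minimum at ωB97M-V/def2-TZVP//B3LYP-D3(BJ)/def2-SVP in the gas phase. That is the bare figure, and every kind of energy below belongs to the same saddle point.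

Zero-point energy is the vibrational energy that a molecule keeps even in its lowest vibrational state. Taking it in, the saddle point has a 19.4 kcal/mol barrier in electronic energy with zero-point energy above the reactant at its lowest located minimum at ωB97M-V/def2-TZVP//B3LYP-D3(BJ)/def2-SVP in the gas phase. On to enthalpy, where the step carries a 19.7 kcal/mol barrier in enthalpy above the reactant at its lowest located minimum at ωB97M-V/def2-TZVP//B3LYP-D3(BJ)/def2-SVP in the gas phase. Free energy comes next, and the step then has a 19.1 kcal/mol barrier in free energy (harmonic, 1 atm) above the reactant at its lowest located minimum at ωB97M-V/def2-TZVP//B3LYP-D3(BJ)/def2-SVP in the gas phase. The treatment of the low modes is the next choice, and with it the calculation arrives at a 19.1 kcal/mol barrier in free energy (low modes after Grimme, 1 atm) above the reactant at its lowest located minimum at ωB97M-V/def2-TZVP//B3LYP-D3(BJ)/def2-SVP in the gas phase. Last comes the standard state, which brings a 19.1 kcal/mol barrier in free energy (harmonic, 1 M) above the reactant at its lowest located minimum at ωB97M-V/def2-TZVP//B3LYP-D3(BJ)/def2-SVP in the gas phase. With both choices made, the step has a 19.1 kcal/mol barrier in free energy (low modes after Grimme, 1 M) above the reactant at its lowest located minimum at ωB97M-V/def2-TZVP//B3LYP-D3(BJ)/def2-SVP in the gas phase.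

Now to where the step leads. The path closes with a reaction energy in electronic energy between the minima at the two ends of the path at ωB97M-V/def2-TZVP//B3LYP-D3(BJ)/def2-SVP in the gas phase that comes to -44.0 kcal/mol. The same path shows a reaction energy in electronic energy between the minima at the two ends of the path at B3LYP-D3(BJ)/def2-SVP in the gas phase that comes to -48.6 kcal/mol.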